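What sits on the reacting atoms? The step as drawn is `CC[C:1]#[N+:8][CH2-:4].Fc1ccc([C:7]#[CH:6])cc1>>CC[C:1]1=[N:8][CH2:4][CH:6]=[C:7]1c1ccc(F)cc1`. In one molecule C1 carries the ethyl group and is joined to N8, and N8 is joined to the methylene end C4. N8 bears the formal positive charge and C4 the formal negative one. In the other molecule C7 carries the fluorophenyl ring, and C6 is the alkyne end with its hydrogen. Two bonds must form, C1-C7 and C4-C6. The drawn product holds a five-membered ring. As drawn, from left to right, this step is a 1,3-dipolar cycloaddition of a nitrile ylide to an alkyne.

What could be foreseen from the structures alone? The forecaster reasoned that the high-lying filled orbital of the dipole would feed the empty pi orbital of the alkyne. It judged that some aryl conjugation would be given up on the way. The forecaster reasoned that a dipole this reactive would still keep the barrier small. For the energy of the whole step, the forecaster expected two pi bonds to be traded for two new sigma bonds. It reasoned that the weak second pi bond of the alkyne and the charge separation of the ylide would both be given up, and it judged that the conjugated double bonds of the product would add to the gain. It expected a negative reaction energy.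

A number means nothing until its convention is fixed, and here the level is ωB97M-V/def2-TZVP//B3LYP-D3(BJ)/def2-SVP in the gas phase, the energies are given in electronic energy and a barrier is counted from the separated molecules, unless something else is named. The climb to the transition state comes out as a 7.0 kcal/mol barrier at ωB97M-V/def2-TZVP//B3LYP-D3(BJ)/def2-SVP in the gas phase, in electronic energy, above the separated molecules. The blind forecast of 7.0 kcal/mol for the barrier in electronic energy above the separated molecules at ωB97M-V/def2-TZVP//B3LYP-D3(BJ)/def2-SVP in the gas phase came out exactly right, which counts as a hit.

Is that bare figure the one to quote? With zero-point energy included, the calculation has a 7.5 kcal/mol barrier at ωB97M-V/def2-TZVP//B3LYP-D3(BJ)/def2-SVP in the gas phase, in electronic energy with zero-point energy, above the separated molecules. Enthalpy brings a 7.4 kcal/mol barrier at ωB97M-V/def2-TZVP//B3LYP-D3(BJ)/def2-SVP in the gas phase, in enthalpy, above the separated molecules. Free energy is the next thing to question, and its harmonic form shows a 17.9 kcal/mol barrier at ωB97M-V/def2-TZVP//B3LYP-D3(BJ)/def2-SVP in the gas phase, in free energy (harmonic, 1 atm), above the separated molecules. At B3LYP-D3(BJ)/def2-SVP in the gas phase, free energy (harmonic, 1 atm) in place of electronic energy raises the barrier, counted from the separated molecules, by 10.9 kcal/mol.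

What about the soft vibrations? The treatment of low modes after Grimme gives each vibration an entropy between that of a harmonic oscillator and that of a free rotor, closer to the rotor the softer the vibration, while zero-point energy and enthalpy stay harmonic. That treatment yields a 19.7 kcal/mol barrier at ωB97M-V/def2-TZVP//B3LYP-D3(BJ)/def2-SVP in the gas phase, in free energy (low modes after Grimme, 1 atm), above the separated molecules.

Does the standard state matter as well? The harmonic treatment then has a 16.0 kcal/mol barrier at ωB97M-V/def2-TZVP//B3LYP-D3(BJ)/def2-SVP in the gas phase, in free energy (harmonic, 1 M), above the separated molecules. The treatment after Grimme has a 17.8 kcal/mol barrier at ωB97M-V/def2-TZVP//B3LYP-D3(BJ)/def2-SVP in the gas phase, in free energy (low modes after Grimme, 1 M), above the separated molecules.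

Where does the step lead? The reaction shows a -85.3 kcal/mol reaction energy at B3LYP-D3(BJ)/def2-SVP in the gas phase, in electronic energy, between the minima at the two ends of the path. It shows a -90.4 kcal/mol reaction energy at ωB97M-V/def2-TZVP//B3LYP-D3(BJ)/def2-SVP in the gas phase, in electronic energy, between the minima at the two ends of the path. It also has a -95.8 kcal/mol reaction energy at ωB97M-V/def2-TZVP//B3LYP-D3(BJ)/def2-SVP in the gas phase, in electronic energy, between the separate, relaxed molecules of the two sides. The blind forecast of -70.0 kcal/mol for the reaction energy in electronic energy between the separate, relaxed molecules of the two sides at ωB97M-V/def2-TZVP//B3LYP-D3(BJ)/def2-SVP in the gas phase came out 25.8 kcal/mol too high.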